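Start with the two molecules as drawn. In `CC(=O)[CH:7]=[N+:9]=[N-:5]` an acetyl group sits on C7, and C7 is joined through N9 to the end nitrogen N5. In `CCS[CH:6]=[CH2:3]` an ethylthio group sits on C6, and C3, at the other end of the double bond, is a bare methylene end. Each molecule offers two end atoms to the other: C7 and N5 on one side, C3 and C6 on the other. N9 is the middle atom of its chain and takes no new bond. Joining the ends gives a ring of five atoms, and the ends can pair in two ways.

In path 2, C7-C3 and N5-C6 form: `CC(=O)[CH:7]=[N+:9]=[N-:5].CCS[CH:6]=[CH2:3]>>CCS[C@H:6]1[N:5]=[N:9][C@@H:7](C(C)=O)[CH2:3]1`. The carbon with the acetyl group ends up bonded to the methylene carbon, and the carbon with the ethylthio group ends up bonded to nitrogen. In path 4 the ends pair the other way, and C7-C6 and N5-C3 form: `CC(=O)[CH:7]=[N+:9]=[N-:5].CCS[CH:6]=[CH2:3]>>CCS[C@@H:6]1[C@@H:7](C(C)=O)[N:9]=[N:5][CH2:3]1`. There the acetyl carbon and the ethylthio carbon are neighbours in the ring. Path 3 forms the same two bonds as path 4, and path 1 the same two as path 2. What separates the paths inside each pair is the configuration drawn at C6, with C7 drawn alike: `CCS[C@@H]1CN=N[C@@H]1C(C)=O` against `CCS[C@H]1CN=N[C@@H]1C(C)=O`, and `CCS[C@H]1C[C@H](C(C)=O)N=N1` against `CCS[C@@H]1C[C@H](C(C)=O)N=N1`.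

In each of the four, C7-N9 drops to a single bond and C3-C6 drops to a single bond. The transition state has one outline throughout: the reacting atoms form a ring of five atoms, and the arrangement is s-trans, with the oxygen of the carbonyl group on C7 on the side of its bond to C7 away from the double bond C7-N9.

Open questions. How far have the new bonds come at each transition state? What barrier does each path have? Do path 2 and path 1, with their shared bonds, come apart in barrier? And what goes along with the barrier across the four?

Bond orders are Wiberg bond orders in the IAO basis and charges are IAO charges, at B3LYP-D3(BJ)/def2-SVP.

For path 2, C7-C3 has covered 40% of the way to its product bond order at the transition state of path 2, and N5-C6 has covered 32% of the way to its product bond order. For path 4, C7-C6 has covered 35% of the way to its product bond order at the transition state of path 4, and N5-C3 has covered 40% of the way to its product bond order. Between these two bonds, N5-C3 and C7-C6 are about equally far along at the transition state of path 4. Path 3 has the other configuration at C6 and the same pair of new bonds: C7-C6 has covered 35% of the way to its product bond order at the transition state of path 3, and N5-C3 has covered 42% of the way to its product bond order. Path 1 returns to the bonds of path 2: C7-C3 has covered 39% of the way to its product bond order at the transition state of path 1, and N5-C6 has covered 32% of the way to its product bond order. As for position along the path, the transition state is early in all four paths.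

Now the energies. Energies are given in electronic energy at ωB97M-V/def2-TZVP//B3LYP-D3(BJ)/def2-SVP in the gas phase and a barrier is counted from the separated molecules, unless something else is named. Path 2 has a barrier of 18.0 kcal/mol in electronic energy above the separated molecules at ωB97M-V/def2-TZVP//B3LYP-D3(BJ)/def2-SVP in the gas phase on path 2. Path 4 has a barrier of 19.2 kcal/mol in electronic energy above the separated molecules at ωB97M-V/def2-TZVP//B3LYP-D3(BJ)/def2-SVP in the gas phase on path 4. Path 3 shows a barrier of 20.1 kcal/mol in electronic energy above the separated molecules at ωB97M-V/def2-TZVP//B3LYP-D3(BJ)/def2-SVP in the gas phase on path 3. Path 1 comes to a barrier of 19.0 kcal/mol in electronic energy above the separated molecules at ωB97M-V/def2-TZVP//B3LYP-D3(BJ)/def2-SVP in the gas phase on path 1.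

Set path 2 beside path 1, the two that share C7-C3 and N5-C6: the barrier in electronic energy above the separated molecules at ωB97M-V/def2-TZVP//B3LYP-D3(BJ)/def2-SVP in the gas phase of path 1 and that of path 2 lie 1.0 kcal/mol apart, which counts as about the same. Path 2 and path 1 lie too close to name a winner. Inside the pair that shares C7-C6 and N5-C3, the barrier in electronic energy above the separated molecules at ωB97M-V/def2-TZVP//B3LYP-D3(BJ)/def2-SVP in the gas phase on path 4, 19.2 kcal/mol, and that on path 3, 20.1 kcal/mol, are about the same. Across the two pairings, going from path 2 to path 4 raises the barrier in electronic energy above the separated molecules at ωB97M-V/def2-TZVP//B3LYP-D3(BJ)/def2-SVP in the gas phase by 1.2 kcal/mol, from 18.0 kcal/mol to 19.2 kcal/mol. With path 3 in place of path 4, going from path 2 to path 3 raises the barrier in electronic energy above the separated molecules at ωB97M-V/def2-TZVP//B3LYP-D3(BJ)/def2-SVP in the gas phase by 2.1 kcal/mol, from 18.0 kcal/mol to 20.1 kcal/mol. The series as a whole spans a range of 2.1 kcal/mol between the lowest and the highest value of the barrier in electronic energy above the separated molecules at ωB97M-V/def2-TZVP//B3LYP-D3(BJ)/def2-SVP in the gas phase in the series.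

Reaction energies next. In rising order of the reaction energy in electronic energy between the separate, relaxed molecules of the two sides at ωB97M-V/def2-TZVP//B3LYP-D3(BJ)/def2-SVP in the gas phase: path 2, -32.8 kcal/mol, and path 1, -32.7 kcal/mol, and path 4, -32.3 kcal/mol, about the same; path 3, -30.7 kcal/mol.

What does the charge on C7 do across the four transition states? In rising order of the charge on C7 at the transition state: path 3, -0.19 e, and path 4, -0.18 e, about the same; path 1, -0.15 e, and path 2, -0.15 e, about the same. Does the charge on C7 at the transition state go along with the barrier? Among the four paths, in every pair that differs in both, the lower barrier in electronic energy above the separated molecules at ωB97M-V/def2-TZVP//B3LYP-D3(BJ)/def2-SVP in the gas phase goes with the less negative charge on C7 at the transition state. The next atom to look at is N5, the end nitrogen. In rising order of the charge on N5 at the transition state: path 1, -0.10 e, and path 2, -0.10 e, about the same; path 3, -0.06 e, and path 4, -0.06 e, about the same. Does the charge on N5 at the transition state go along with the barrier? Among the four paths, in every pair that differs in both, the lower barrier in electronic energy above the separated molecules at ωB97M-V/def2-TZVP//B3LYP-D3(BJ)/def2-SVP in the gas phase goes with the more negative charge on N5 at the transition state.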